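A: Here is the step: `C[C@H:4]1[C:5](=O)[CH:1]=[C:8]1c1ncco1>>C/[CH:4]=[C:8](\c1ncco1)[CH:1]=[C:5]=O`. C5-C4 has to break, and the drawing shows that as the one bond lost. The reactant's four-membered ring holds C4, C5, C1 and C8, with the carbonyl oxygen on C5, the methyl group on C4 and the oxazole ring on C8.

B: Does any new bond join two atoms that were apart?

A: None, as drawn. Both sides hold the same atoms, and the oxazole ring stays on C8 throughout. The change lies in the bonds that remain. C5-C1 rises to a double bond. C8-C4 rises to a double bond. C1-C8 drops to a single bond.

B: So C5 ends with two double bonds, one to C1 and one to its oxygen, and C4 goes from a drawn stereocentre to a double-bond carbon carrying the methyl group.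

A: Yes, and the ring is gone: an open chain runs from the methyl group through C4, C8 and C1 to C5.

A: As drawn, from left to right, this step is an electrocyclic ring opening of a cyclobutenone to a vinylketene.

B: What is open, then? How high is the saddle point, from which starting point is its height counted, and what does a change of method on the same structures do to the number?

A: For the numbers, unless something else is named, an energy here is an electronic energy at ωB97M-V/def2-TZVP on geometries from B3LYP-D3(BJ)/def2-SVP in the gas phase, and a barrier is counted from the reactant at its lowest located minimum. The saddle point of this step carries a barrier of 28.6 kcal/mol at ωB97M-V/def2-TZVP//B3LYP-D3(BJ)/def2-SVP in the gas phase, in electronic energy, above the reactant at its lowest located minimum.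

B: The path itself begins at a minimum on the reactant side. What does a count from there give?

A: From that minimum, the saddle point has a barrier of 28.6 kcal/mol at ωB97M-V/def2-TZVP//B3LYP-D3(BJ)/def2-SVP in the gas phase, in electronic energy, above the minimum at the reactant end of the path.

B: Now keep the structures and change the method. How high is the saddle point each time?

A: One set of structures, the saddle point and the minima on both sides as optimised at B3LYP-D3(BJ)/def2-SVP, gives a barrier in electronic energy above the reactant at its lowest located minimum in the gas phase of 25.3 kcal/mol at B3LYP-D3(BJ)/def2-SVP, 29.0 kcal/mol at M06-2X/6-31G(d), 29.6 kcal/mol at ωB97X-D/6-311+G(d,p), 29.1 kcal/mol at ωB97X-D/def2-TZVP and 28.6 kcal/mol at ωB97M-V/def2-TZVP.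

B: And each shift, taken against the method that made the geometries?

A: Set against B3LYP-D3(BJ)/def2-SVP, M06-2X/6-31G(d)//B3LYP-D3(BJ)/def2-SVP raises the barrier, counted from the reactant at its lowest located minimum, by 3.7 kcal/mol, both in electronic energy in the gas phase.

B: The next one in the row?

A: Set against B3LYP-D3(BJ)/def2-SVP, ωB97X-D/6-311+G(d,p)//B3LYP-D3(BJ)/def2-SVP raises the barrier, counted from the reactant at its lowest located minimum, by 4.3 kcal/mol, both in electronic energy in the gas phase.

B: And the remaining shift?

A: Set against B3LYP-D3(BJ)/def2-SVP, ωB97X-D/def2-TZVP//B3LYP-D3(BJ)/def2-SVP raises the barrier, counted from the reactant at its lowest located minimum, by 3.8 kcal/mol, both in electronic energy in the gas phase.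

B: Where does the step lead?

A: The vinylketene `C/C=C(/C=C=O)c1ncco1` stands at the end of the path. The path shows a reaction energy of -0.3 kcal/mol at B3LYP-D3(BJ)/def2-SVP in the gas phase, in electronic energy, between the minima at the two ends of the path. The step has a reaction energy of 1.5 kcal/mol at ωB97M-V/def2-TZVP//B3LYP-D3(BJ)/def2-SVP in the gas phase, in electronic energy, between the minima at the two ends of the path.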